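`N[C:9](=[CH2:2])[CH2:8][NH:7][CH3:1]`

Six atoms make up the ring in which the bonds change at the saddle point: C1, H1, C2, C9, C8 and N7. In the reactant `N[C:9](=[CH2:2])[CH2:8][NH:7][CH3:1]` they form an open chain. The methyl carbon C1 carries H1 and is bonded to N7, N7 is bonded to the methylene carbon C8, C8 to C9, and C9 holds the terminal methylene C2 by a double bond. An amino group on C9 stays outside the ring and keeps all its bonds.

What has to happen for the chain to fall apart into `[CH2:1]=[NH:7]` and `[CH2:8]=[C:9]([CH3:2])N`? H1-C1 breaks and C2-H1 forms, so the hydrogen crosses from one end of the chain to the other. C8-N7 breaks, and this cut separates the two fragments. C1-N7 rises to a double bond. C9-C8 rises to a double bond, and C2-C9 drops to a single bond. The whole step reads `N[C:9](=[CH2:2])[CH2:8][NH:7][CH3:1]>>[NH:7]=[CH2:1].N[C:9]([CH3:2])=[CH2:8]`.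

From where is the climb counted, and at which level were the structures found? For everything below, barriers are counted from the minimum at the reactant end of the path; unless something else is named they are given in electronic energy, in the gas phase, at B3LYP-D3(BJ)/def2-SVP.

How high does the saddle point stand when the energies are taken again at the other levels? According to the calculation, keeping the structures of the saddle point and of the minima on both sides as B3LYP-D3(BJ)/def2-SVP gave them, the barrier in electronic energy above the minimum at the reactant end of the path in the gas phase is 49.7 kcal/mol at B3LYP-D3(BJ)/def2-SVP, 50.3 kcal/mol at B3LYP/def2-SVP, 56.4 kcal/mol at M06-2X/def2-TZVP and 57.1 kcal/mol at ωB97M-V/def2-TZVP.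

Where do the two fragments end up in energy against the reactant? With the structures' own level the calculation gives a reaction energy in electronic energy between the minima at the two ends of the path at B3LYP-D3(BJ)/def2-SVP in the gas phase that comes to 11.9 kcal/mol. Leaving out the dispersion term, it gives a reaction energy in electronic energy between the minima at the two ends of the path at B3LYP/def2-SVP//B3LYP-D3(BJ)/def2-SVP in the gas phase that comes to 10.9 kcal/mol. Next in the row comes a reaction energy in electronic energy between the minima at the two ends of the path at M06-2X/def2-TZVP//B3LYP-D3(BJ)/def2-SVP in the gas phase that comes to 12.7 kcal/mol. The remaining level yields a reaction energy in electronic energy between the minima at the two ends of the path at ωB97M-V/def2-TZVP//B3LYP-D3(BJ)/def2-SVP in the gas phase that comes to 11.3 kcal/mol.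

What does the dispersion term alone do to the climb? The calculation finds that at B3LYP-D3(BJ)/def2-SVP, in electronic energy, the D3(BJ) dispersion term moves the barrier, counted from the minimum at the reactant end of the path, by 0.6 kcal/mol, which counts as about the same.

How do the two levels with the other basis set move the number? For one of them, set against B3LYP-D3(BJ)/def2-SVP, M06-2X/def2-TZVP//B3LYP-D3(BJ)/def2-SVP raises the barrier, counted from the minimum at the reactant end of the path, by 6.8 kcal/mol, both in electronic energy in the gas phase. For the other, set against B3LYP-D3(BJ)/def2-SVP, ωB97M-V/def2-TZVP//B3LYP-D3(BJ)/def2-SVP raises the barrier, counted from the minimum at the reactant end of the path, by 7.5 kcal/mol, both in electronic energy in the gas phase.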